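Question: how does the diazo compound `CC(=O)[C:3](C)=[N+:6]=[N-:7]` add to ethyne `[CH:8]#[CH:5]` to give `CC(=O)[C@@:3]1(C)[N:6]=[N:7][CH:5]=[CH:8]1`, and what does the route cost?

Answer. The bonds to be made are C3-C8 and N7-C5. As drawn, nothing breaks outright. C3 is the carbon that bears the acetyl group, a methyl group and the diazo unit; N6 is the inner nitrogen, drawn with a positive formal charge, and N7 is the terminal nitrogen, drawn with a negative one. C8 and C5 are the two carbons of ethyne, each with one hydrogen. In the product C3 has four single bonds and is a stereocentre, and neither nitrogen carries a formal charge. C3-N6 drops to a single bond. The triple bond C8-C5 is drawn as a double bond in the product. N6-N7 is drawn double on both sides. C3, N6 and N7 come from one molecule and C8 and C5 from the other, so the two new bonds close a ring of five atoms, and the reacting atoms form this same ring of five at the transition state, where the acetyl carbonyl group is s-trans to the reacting double bond C3-N6.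

Three questions are open. Does the path pause at an intermediate between the two bond formations? Where on the path does the transition state lie? How high is the barrier?

Two conventions are needed for what follows. On the bonding side, the charges are IAO charges and the bond orders are of Wiberg's kind, in the IAO basis. On the energy side, energies are given in electronic energy at B3LYP-D3(BJ)/def2-SVP in the gas phase, unless something else is named, and a barrier is counted from the complex of the two partners.

The course of the path comes next, and in the calculation the path runs in one stage.

Now walk along it from the reactant end. The things to look at on the climb are the two gaps that must close, one at the substituted carbon C3 and one at the terminal nitrogen N7. 25% into the stretch of the path in which the bonds change, the electronic energy at B3LYP-D3(BJ)/def2-SVP in the gas phase stands at 16.8 kcal/mol above the complex of the two partners; C3-C8 is 2.29 Å long (bond order 0.21), N7-C5 is 2.33 Å long (0.21).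

The next thing to locate is the top of the profile. According to the computed path, the transition state comes at 33% of the stretch of the path in which the bonds change. In terms of bonding, judged by how far the bond changes have come, the transition state is early.

How far along does each new bond reach the midpoint of its change? For the carbon-carbon bond, C3-C8 is half changed at 46% of the stretch of the path in which the bonds change. For the nitrogen-carbon bond, N7-C5 is half changed at 53% of that stretch.

Beyond these midpoints, look again at the same two distances and at the energy relative to the starting complex, now on the product side of the top. 76% into the stretch of the path in which the bonds change, the electronic energy at B3LYP-D3(BJ)/def2-SVP in the gas phase stands at 14.1 kcal/mol below the complex of the two partners; C3-C8 is 1.71 Å long (bond order 0.87), N7-C5 is 1.84 Å long (0.81).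

What remains is the height of the barrier. The path's own summit corresponds to a 17.7 kcal/mol barrier in electronic energy above the complex of the two partners at B3LYP-D3(BJ)/def2-SVP in the gas phase. A single-point energy on the same geometries yields a 20.0 kcal/mol barrier in electronic energy above the complex of the two partners at ωB97M-V/def2-TZVP//B3LYP-D3(BJ)/def2-SVP in the gas phase.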